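At the reactant end of the path, before any bond has started to change, the molecule is the neutral bicycle `CC(C)(C)[C:6]1=[CH:4][C@@H:1]2[O:5][C:10](=O)[C@@:9]1(Cl)[CH:8]=[CH:7]2`. Its two bridgehead atoms are C1 and C9, and three bridges of two atoms each run between them: C4 and C6, C7 and C8, and O5 and C10. The reaction as drawn is `CC(C)(C)[C:6]1=[CH:4][C@@H:1]2[O:5][C:10](=O)[C@@:9]1(Cl)[CH:8]=[CH:7]2>>O=[C:10]=[O:5].CC(C)(C)[c:6]1[c:9](Cl)[cH:8][cH:7][cH:1][cH:4]1`. The step drawn here, read from left to right, is a retro-Diels-Alder loss of carbon dioxide from the bicyclic adduct of a 2-pyrone and an alkyne.

C1 carries one hydrogen and is bonded to O5, C4 and C7. C9 carries a chlorine atom and no hydrogen, and is bonded to C10, C6 and C8. C10 is a carbonyl carbon: it is bonded to O5 and to C9, and by a double bond to an oxygen atom that bears no label. C6 carries a tert-butyl group and is the direct neighbour of C9, so the tert-butyl group and the chlorine atom stand on adjacent carbons. C4, C7 and C8 each carry one hydrogen. The six carbons C1, C4, C6, C9, C8 and C7 form a six-membered ring with two double bonds, C6-C4 and C8-C7, and the bridgehead atoms C1 and C9 separate these two from each other.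

Two bonds break in this step, C9-C10 and C1-O5, and each joins the bridge of O5 and C10 to a bridgehead. No bond forms between atoms that were apart in the reactant. The bridge leaves as carbon dioxide, `O=[C:10]=[O:5]`: O5-C10 rises to a double bond, and C10 then holds two double bonds to oxygen. The six-membered ring stays behind as `CC(C)(C)[c:6]1[cH:4][cH:1][cH:7][cH:8][c:9]1Cl`, a benzene ring. C9-C8, C9-C6, C7-C1 and C1-C4 are single bonds in the reactant, and each gains double-bond character. C6-C4 and C8-C7, double bonds in the reactant, are ring bonds of the benzene ring in the product. The chlorine atom stays on C9, the tert-butyl group stays on C6, and the hydrogens on C1, C4, C7 and C8 stay where they are drawn.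

At B3LYP-D3(BJ)/def2-SVP in the gas phase: electronic energies, counted from the minimum at the reactant end of the path; a bond's progress is the share made of its change in Wiberg bond order between the path's two ends. 13.6 kcal/mol is the barrier, -54.2 kcal/mol the reaction energy. At the saddle point C9-C10 measures 1.81 Å (bond order 0.60) and C1-O5 measures 1.89 Å (bond order 0.46). At the saddle point the two breaking bonds have come 40% of their way on the mean; its class, 372 steps computed alike, has a median of 39%, with eight of ten from 36% to 41%: this step lies at the upper edge of that span, within a point of its end. Up to a reaction energy of -53.4 kcal/mol, their median, these steps make up the more downhill half, with saddle points at a median of 39%; the other half at 39%: within a point of each other: in this class the two halves do not part; this step is of the more downhill half. Three classes computed alike, in the order of their median reaction energies, each with that median and with the median of how far the bonds have come at its saddle points: this step's class, 372 steps: -53.4 kcal/mol, 39%; a 1,3-dipolar cycloaddition of a nitrile oxide to a carbonyl group, 72 steps: -27.9 kcal/mol, 30%; a retro-hetero-Diels-Alder loss of carbon dioxide from a 3,6-dihydro-2-pyranone to a diene, 494 steps: -0.4 kcal/mol, 53%. Of every 100 steps of this step's class 0 have the bond in C9-C10's place further along at the saddle point, 83 the one in C1-O5's place, and in 17 the two are level or no call can be made; in this step C1-O5 is the further along. On a next step of this step's class allow for 3 points to either side of the class's median: eight of ten or more of its steps lie within that.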